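Start with what sits on the reacting atoms in the drawing, `C[OH:7].[H]/N=[CH:2]\[CH:6]=N/[H]>>[H]/N=[CH:2]\[O:7]C.N=[CH2:6]`: you have a methyl group on O7, and on each of C2 and C6 one hydrogen and one imine nitrogen, which carries a hydrogen of its own. The steps of one class all share one pattern of changing bonds between the same elements; in this step a carbon-hydrogen bond forms, a carbon-oxygen bond forms, a carbon-carbon bond breaks and a hydrogen-oxygen bond breaks; the members are steps that start from two molecules, taken from a public data set and computed anew. The class takes in which changing bonds share an atom and leaves out all else in a structure; in size the members go up to 10 non-hydrogen atoms.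

What are the two molecules? On the left you have methanol, `C[OH:7]`, with H7 on O7, and a diimine, `[H]/N=[CH:2]\[CH:6]=N/[H]`, a chain in which C2 and C6 are joined by a single bond and each of them is double-bonded to a nitrogen. All the species in this step are open chains, and none of them carries a formal charge. Which bonds are lost? O7-H7 breaks and C6-C2 breaks, and the diimine comes apart into two fragments with one carbon each. Which bonds are new? H7-C6 forms and O7-C2 forms. At the saddle point O7, H7, C6 and C2 form a ring of four atoms. And what do you get? In `[H]/N=[CH:2]\[O:7]C`, C2 now bears the methoxy group through O7. In `[CH2:6]=N`, C6 now bears the former H7 beside its own hydrogen, a methylene end.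

Both barriers are electronic energies in the gas phase, counted from the separated molecules, on geometries from B3LYP-D3(BJ)/def2-SVP. +0.2 kcal/mol: by so much this step's barrier moves from M06-2X/def2-TZVP, 80.5 kcal/mol, to ωB97M-V/def2-TZVP, 80.7 kcal/mol. For that change the class's median is -0.3 kcal/mol over 69 steps computed alike; eight of ten lie between -1.3 kcal/mol and +0.2 kcal/mol; this step lies at the upper edge of that span. In the median the class hardly moves, by -0.3 kcal/mol: what matters is the allowance; for a next step computed alike expect the barrier at ωB97M-V/def2-TZVP within 1.0 kcal/mol of its barrier at M06-2X/def2-TZVP plus the class's median: eight of ten or more of the counted steps lay inside. Taken as it is, this step's barrier at M06-2X/def2-TZVP misses the one at ωB97M-V/def2-TZVP by 0.2 kcal/mol; with the median added it reads 80.2 kcal/mol and misses by 0.5 kcal/mol: within the allowance; on this step the median added makes the miss larger, not smaller. This step belongs to the 69 steps counted.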